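The exam asks for the path of the reaction `C/[N+:1]([CH2-:2])=[CH:4]\C.CO[CH:7]=[CH2:9]>>CO[C@@H:7]1[C@@H:4](C)[N:1](C)[CH2:2][CH2:9]1`, from its two partners to the ring, and for the place of its transition state. Two bonds have to be made, C4-C7 and C2-C9, and none has to break completely. C4-N1 drops to a single bond, and C7-C9 drops to a single bond.

The ylide `C/[N+:1]([CH2-:2])=[CH:4]\C` has N1 as its middle atom, with a methyl group on it, a single bond to the methylene end C2 and a double bond to C4, which bears a methyl group of its own. N1 carries the positive formal charge and C2 the negative one. The alkene `CO[CH:7]=[CH2:9]` carries the methoxy group on C7 and ends in the methylene carbon C9. The new bond C4-C7 joins the methyl-bearing carbon of the ylide to the methoxy-bearing carbon of the alkene, and the new bond C2-C9 joins the two methylene ends. The product `CO[C@H:7]1[CH2:9][CH2:2][N:1](C)[C@@H:4]1C` has a five-membered ring. That ring runs N1, C2, C9, C7, C4, with a methyl group on N1, a methyl group on C4 and the methoxy group on C7, and N1 and C2 carry no formal charge there.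

The step drawn here, read from left to right, is a 1,3-dipolar cycloaddition of an azomethine ylide to an alkene. The transition state of this path is exo, and its reacting atoms form a ring of five atoms.

For the path, energies are given in electronic energy at B3LYP-D3(BJ)/def2-SVP in the gas phase and a barrier is counted from the complex of the two partners, unless something else is named. The bond orders are of Wiberg's kind, in the IAO basis. The distances to watch are those between C4 and C7 and between C2 and C9: the point at 25% of the stretch of the path in which the bonds change has an electronic energy at B3LYP-D3(BJ)/def2-SVP in the gas phase of 3.2 kcal/mol above the complex of the two partners, with 2.47 Å for C4-C7 (bond order 0.19), 2.58 Å for C2-C9 (0.20).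

Where does the transition state lie? The transition state is reached at 33% of the stretch of the path in which the bonds change. How high is the barrier? The calculation gives a barrier of 3.5 kcal/mol at B3LYP-D3(BJ)/def2-SVP in the gas phase, in electronic energy, above the complex of the two partners. Beside it stands a barrier of 5.2 kcal/mol at ωB97M-V/def2-TZVP//B3LYP-D3(BJ)/def2-SVP in the gas phase, in electronic energy, above the complex of the two partners.

How far have the forming bonds come at that saddle point? The two forming bonds have made 24% of their change in bond order at the transition state, on average: by that measure (under 40% early, over 60% late) it is early; where it lies on the way, in per cent of the stretch, is another measure. Which of C2-C9 and C4-C7 has come further there? At the transition state, C2-C9 and C4-C7 are about equally far along. Do the two bonds change together or one after the other? Along the path C2-C9 and C4-C7 change together. Along the path the bonds change in one stage.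

Back at C4-C7 and C2-C9, the point at 99% of the stretch of the path in which the bonds change has an electronic energy at B3LYP-D3(BJ)/def2-SVP in the gas phase of 46.7 kcal/mol below the complex of the two partners, with 1.71 Å for C4-C7 (bond order 0.89), 1.68 Å for C2-C9 (0.95). The path goes on beyond the point at 99% of that stretch: the energy there is still 9.8 kcal/mol above the minimum at the product end of the path. The step as drawn has a -56.5 kcal/mol reaction energy at B3LYP-D3(BJ)/def2-SVP in the gas phase, in electronic energy, between the minima at the two ends of the path.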